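In the furan `Cl[c:9]1o[cH:8][cH:4][cH:3]1` a chlorine sits on C9, next to the ring oxygen, while C8, the carbon on the other side of that oxygen, carries hydrogen. In the aldehyde `Clc1ccccc1[CH:6]=[O:2]` the carbonyl carbon C6 carries an ortho-chlorophenyl group and a hydrogen, and O2 is the carbonyl oxygen. The reaction as drawn is `Cl[c:9]1o[cH:8][cH:4][cH:3]1.Clc1ccccc1[CH:6]=[O:2]>>Clc1ccccc1[C@H:6]1[C@@:9]2(Cl)O[C@H:8]([CH:4]=[CH:3]2)[O:2]1`. The step drawn here, read from left to right, is a hetero-Diels-Alder reaction of a diene with a heterodienophile. Two bonds form, C9-C6 and C8-O2. C3-C4 rises to a double bond, while C9-C3, C4-C8 and C6-O2 each drop to a single bond. At the saddle point the reacting atoms form a ring of six atoms, in the exo arrangement.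

The forecaster reasoned that the furan would give up the stabilization of its ring on the way to the transition state. It reasoned that this loss would raise the barrier and erode the driving force. The forecaster argued that a carbonyl group would be a poor two-atom partner. It argued that the new carbon-oxygen single bond would not repay the strong carbon-oxygen double bond. The forecaster expected one concerted event with a raised barrier and a reaction marginally downhill in electronic energy.

How high is the climb, and on what scale? The level is ωB97M-V/def2-TZVP//B3LYP-D3(BJ)/def2-SVP in the gas phase, the energies are given in electronic energy and a barrier is counted from the separated molecules, unless something else is named. The calculation gives a barrier that comes to 23.4 kcal/mol in electronic energy above the separated molecules at ωB97M-V/def2-TZVP//B3LYP-D3(BJ)/def2-SVP in the gas phase. The blind forecast of 28.0 kcal/mol for the barrier in electronic energy above the separated molecules at ωB97M-V/def2-TZVP//B3LYP-D3(BJ)/def2-SVP in the gas phase turned out 4.6 kcal/mol too high.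

The same saddle point can be quoted in other kinds of energy. Zero-point energy brings a barrier that comes to 24.5 kcal/mol in electronic energy with zero-point energy above the separated molecules at ωB97M-V/def2-TZVP//B3LYP-D3(BJ)/def2-SVP in the gas phase. For enthalpy the climb appears as a barrier that comes to 23.9 kcal/mol in enthalpy above the separated molecules at ωB97M-V/def2-TZVP//B3LYP-D3(BJ)/def2-SVP in the gas phase. Free energy comes next, with a barrier that comes to 38.4 kcal/mol in free energy (harmonic, 1 atm) above the separated molecules at ωB97M-V/def2-TZVP//B3LYP-D3(BJ)/def2-SVP in the gas phase. The treatment of low modes after Grimme places each vibration's entropy between that of a harmonic oscillator and that of a free rotor, the softer the vibration the closer to the rotor, while zero-point energy and enthalpy stay harmonic. That treatment yields a barrier that comes to 39.1 kcal/mol in free energy (low modes after Grimme, 1 atm) above the separated molecules at ωB97M-V/def2-TZVP//B3LYP-D3(BJ)/def2-SVP in the gas phase. On the other standard state the two treatments stand at a barrier that comes to 36.5 kcal/mol in free energy (harmonic, 1 M) above the separated molecules at ωB97M-V/def2-TZVP//B3LYP-D3(BJ)/def2-SVP in the gas phase and a barrier that comes to 37.2 kcal/mol in free energy (low modes after Grimme, 1 M) above the separated molecules at ωB97M-V/def2-TZVP//B3LYP-D3(BJ)/def2-SVP in the gas phase.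

The other starting point is the complex that the two partners form. From there the climb comes out as a barrier that comes to 29.5 kcal/mol in electronic energy above the complex of the two partners at ωB97M-V/def2-TZVP//B3LYP-D3(BJ)/def2-SVP in the gas phase. Free energy on this zero appears as a barrier that comes to 32.9 kcal/mol in free energy (harmonic, 1 atm) above the complex of the two partners at ωB97M-V/def2-TZVP//B3LYP-D3(BJ)/def2-SVP in the gas phase and as a barrier that comes to 31.7 kcal/mol in free energy (low modes after Grimme, 1 atm) above the complex of the two partners at ωB97M-V/def2-TZVP//B3LYP-D3(BJ)/def2-SVP in the gas phase. The two zeros can also be set against each other. Counted from the complex of the two partners the barrier in electronic energy at B3LYP-D3(BJ)/def2-SVP in the gas phase is 8.6 kcal/mol higher than counted from the separated molecules. Keep basis-set superposition in mind: with a double-zeta basis, partners that sit close use each other's basis functions, so the complex and the saddle point both come out a few kcal/mol too low relative to the separated molecules.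

Where the step leads comes last. The step shows a 0.1 kcal/mol reaction energy in electronic energy between the separate, relaxed molecules of the two sides at ωB97M-V/def2-TZVP//B3LYP-D3(BJ)/def2-SVP in the gas phase. The blind forecast of -3.0 kcal/mol for the reaction energy in electronic energy between the separate, relaxed molecules of the two sides at ωB97M-V/def2-TZVP//B3LYP-D3(BJ)/def2-SVP in the gas phase turned out 3.1 kcal/mol too low. The path shows a 14.1 kcal/mol reaction energy in electronic energy between the minima at the two ends of the path at B3LYP-D3(BJ)/def2-SVP in the gas phase. Its two minima show a 6.2 kcal/mol reaction energy in electronic energy between the minima at the two ends of the path at ωB97M-V/def2-TZVP//B3LYP-D3(BJ)/def2-SVP in the gas phase.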